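`CC(=O)N(C)[C:5]1=[C:4](C(F)(F)F)[N:1](C)[C:9](=[O:7])[C:6]1=O>>CC(=O)N(C)[C:5](/[C:4](C(F)(F)F)=[N:1]/C)=[C:6]=O.[C-:9]#[O+:7]`

`C[N:1]1[C:9](=[O:7])[C:6](=O)[C:5](OC(F)(F)F)=[C:4]1C(F)(F)F>>C/[N:1]=[C:4](\C(F)(F)F)[C:5](OC(F)(F)F)=[C:6]=O.[C-:9]#[O+:7]`

One class holds both reactions shown: taken from left to right as drawn, either one is a loss of carbon monoxide from a pyrrole-2,3-dione to an imidoylketene.

The single change between the two structures is the group on C5: the acetyl(methyl)amino member carries an acetyl(methyl)amino group there, bonded through its nitrogen, and the trifluoromethoxy member carries a trifluoromethoxy group, bonded through its oxygen. On the left-hand side of each reaction stands one molecule, a five-membered ring with two adjacent carbonyl groups. The ring is made up of N1, C9, C6, C5 and C4, and O7 is the carbonyl oxygen on C9. On the right-hand side stand two molecules, an open chain and carbon monoxide. For both reactions, two bonds break, N1-C9 and C9-C6, and these are the two ring bonds of C9. The atoms C9 and O7 make up the carbon monoxide, in which C9-O7 is drawn as a triple bond. In the open chain, N1-C4 rises to a double bond, C6-C5 rises to a double bond, and C5-C4 drops to a single bond. The chain as drawn therefore holds an imine at N1 and C4 and a ketene at C5 and C6. The changed group stands on C5 on both sides of each reaction, an atom with changing bonds to C4 and C6 that belongs to neither broken bond. C6, next to it, is one end of C9-C6, and N1 and C9 lie further off.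

One definition serves both members: right-hand side less left-hand side, taken between the separate, relaxed molecules of the two sides; lower means more negative or less positive, and a lower member is named only where the two differ by more than 1.0 kcal/mol; the four numbers rest on the structures optimised in the gas phase; neither the kind of energy nor the level changes: each number is an electronic reaction energy at B3LYP-D3(BJ)/def2-SVP.

Taken in the gas phase, the reaction energy is 39.7 kcal/mol in the acetyl(methyl)amino member's case and 43.4 kcal/mol in the trifluoromethoxy member's, so that the acetyl(methyl)amino member lies 3.7 kcal/mol lower.

In a conductor-like polarizable continuum model of toluene, 41.3 kcal/mol is computed as the reaction energy of the acetyl(methyl)amino member, 45.1 kcal/mol as that of the trifluoromethoxy member; the two differ by 3.8 kcal/mol, with the acetyl(methyl)amino member the lower.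

The difference, the trifluoromethoxy member's reaction energy less the acetyl(methyl)amino member's, is itself a reaction energy: that of a formal exchange, the trifluoromethoxy member's reaction run forwards and the acetyl(methyl)amino member's run backwards.

The step from the gas phase to the conductor-like model of toluene changes the reaction energy of the acetyl(methyl)amino member by +1.6 kcal/mol and that of the trifluoromethoxy member by +1.7 kcal/mol; with its sign, the difference is +3.7 kcal/mol before and +3.8 kcal/mol after the change, 0.1 kcal/mol apart.

The count for this class covers 252 pairs built from 158 reactions: by size, reaction energies shift by 2.4 kcal/mol in the median and differences change by 0.4 kcal/mol; eight in ten differences change by no more than 0.8 kcal/mol; a lower member can be named in the gas phase in 196 pairs: in the conductor-like model of toluene the same member is lower in 182, the other in none, and the call is too close in 14; this pair is one of the pairs counted for the class.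

If a pair is a new one of this class, the difference in the gas phase serves as the estimate in the conductor-like model of toluene, to within 0.8 kcal/mol eight times out of ten; in 182 of the 196 ranked pairs the lower member stays the same; one reaction energy alone shifts by 2.4 kcal/mol in the median, at least double the 0.4 kcal/mol of a difference; agreement between the two settings is counted; the accuracy of the continuum model is a separate matter.

Held against that rule, this pair's difference changes by 0.1 kcal/mol, within the rule's 0.8 kcal/mol; the acetyl(methyl)amino member stays the lower member, in the gas phase and in the conductor-like model of toluene.

How often such an estimate holds was counted on some computed cases of the class; for further cases it may hold less often.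

On the same geometries the more reliable ωB97M-V/def2-TZVP gives gas-phase reaction energies of +30.1 kcal/mol for the acetyl(methyl)amino member and +33.3 kcal/mol for the trifluoromethoxy member.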